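Which groups sit at the reacting atoms of `CNC(=O)[CH2:1][CH2:4][Se@:2](C)=[O:6]>>CNC(=O)[CH:1]=[CH2:4].C[Se:2][OH:6]`? The step drawn here, read from left to right, is a selenoxide syn elimination.

What does the reactant hold? In `CNC(=O)[CH2:1][CH2:4][Se@:2](C)=[O:6]`, a chain of two carbons links a methylamide group to a selenium centre. C1 carries the amide carbonyl and two hydrogens, one of them H1. C4 is a methylene group bonded to C1 and Se2. Se2 bears a methyl group and the doubly bound O6, and it is a stereocentre as drawn.

Which bonds change? H1 passes from C1 to O6: H1-C1 breaks and H1-O6 forms. C4-Se2 breaks as well, and C1-C4 rises to a double bond.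

What are the products? `[CH2:4]=[CH:1]C(=O)NC` is an alkene amide, with C4 as its terminal methylene. `C[Se:2][OH:6]` has a single bond from Se2 to O6, and O6 and H1 make up its hydroxyl group.

Nothing was optimised in a solvent model: the gas-phase geometries are kept, and the energy in such a model is computed on them as they are; one level serves throughout, B3LYP-D3(BJ)/def2-SVP, and the energies are electronic; as its zero a barrier has the reactant at its lowest located minimum. In the gas phase this step's barrier is 20.7 kcal/mol; in a conductor-like polarizable continuum model of acetonitrile it is 22.2 kcal/mol: a change of +1.5 kcal/mol. In the class as counted, 134 steps, a median shift of +2.1 kcal/mol is found, and a span of +0.8 kcal/mol to +3.0 kcal/mol for eight of ten; this step belongs to those counted and lies within that span. With a further step of the class in view, add 2.1 kcal/mol to its barrier in the gas phase to estimate the one in the conductor-like model of acetonitrile, plus or minus 1.3 kcal/mol, the span's greatest distance from the median; what the margin covers is the shift's spread among the counted steps, not a model's error; with 1.3 kcal/mol of margin on 2.1 kcal/mol, eight cases of ten share the sign of the shift, while its size runs from +0.8 kcal/mol to +3.0 kcal/mol. For the step at hand, 20.7 kcal/mol plus 2.1 kcal/mol gives 22.8 kcal/mol, while the conductor-like model of acetonitrile gives 22.2 kcal/mol, and that leaves 0.6 kcal/mol, inside the margin; had nothing been added, 1.5 kcal/mol would lie between the two. B3LYP-D3(BJ)/def2-SVP puts this step's gas-phase barrier too low: on the same geometries ωB97M-V/def2-TZVP gives 27.9 kcal/mol.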